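Let us start at the left of the board, with `CC[CH:7]=[N+:4]=[N-:6]`. C7 carries an ethyl group and one hydrogen, and N4 and N6 stand in a row beyond it. Beside it we write `C[C:2]#[C:3]CC#N`. C2 carries a methyl group, and C3 carries a methylene that bears the cyano group. On the right of the arrow we write `CC[C@H:7]1[N:4]=[N:6][C:2](C)=[C:3]1CC#N`.

Now we read across the arrow. C7-C3 forms and N6-C2 forms, so C7, N4, N6, C2 and C3 close a ring of five atoms in the product. C7-N4 drops to a single bond. C3-C2 is drawn triple on the left and double on the right. As drawn, from left to right, this step is a 1,3-dipolar cycloaddition of a diazo compound to an alkyne.

Our saddle point and the minima on both sides were optimised at B3LYP-D3(BJ)/def2-SVP. At the saddle point the reacting atoms form a ring of five atoms. We now keep those geometries and take single points at two other levels, B3LYP-D3(BJ)/6-31G(d) and M06-2X/6-31G(d). Their names give us an order to work in: the first keeps the functional and carries another basis set, and the second keeps that basis set and carries another functional as well. So we have three questions on the board. How high is this saddle point above the two molecules? What does the change of basis set do to that height? What does the second level do to it?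

Energies are given in electronic energy at B3LYP-D3(BJ)/def2-SVP in the gas phase and a barrier is counted from the separated molecules, unless something else is named. We begin with the basis set: set against B3LYP-D3(BJ)/def2-SVP, B3LYP-D3(BJ)/6-31G(d)//B3LYP-D3(BJ)/def2-SVP lowers the barrier, counted from the separated molecules, by 1.5 kcal/mol; both barriers are in electronic energy in the gas phase. Now we turn to the level with the other functional: set against B3LYP-D3(BJ)/def2-SVP, M06-2X/6-31G(d)//B3LYP-D3(BJ)/def2-SVP raises the barrier, counted from the separated molecules, by 1.6 kcal/mol; both barriers are in electronic energy in the gas phase. As for the height of the saddle point itself, the barrier in electronic energy above the separated molecules in the gas phase, always with the saddle point and the minima on both sides as optimised at B3LYP-D3(BJ)/def2-SVP, comes to 10.2 kcal/mol at B3LYP-D3(BJ)/def2-SVP, 8.7 kcal/mol at B3LYP-D3(BJ)/6-31G(d) and 11.8 kcal/mol at M06-2X/6-31G(d).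

One question remains on the board, and it concerns the two ends of the arrow. What separates the two molecules on the left from the ring on the right? The calculation gives a reaction energy of -57.4 kcal/mol between the separate, relaxed molecules of the two sides, in electronic energy at B3LYP-D3(BJ)/def2-SVP in the gas phase. Next comes a reaction energy of -60.8 kcal/mol between the separate, relaxed molecules of the two sides, in electronic energy at B3LYP-D3(BJ)/6-31G(d)//B3LYP-D3(BJ)/def2-SVP in the gas phase. The third entry on our list is a reaction energy of -62.6 kcal/mol between the separate, relaxed molecules of the two sides, in electronic energy at M06-2X/6-31G(d)//B3LYP-D3(BJ)/def2-SVP in the gas phase.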